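`Fc1ccccc1[C:3]#[N+:4][S-:7].C1CC1[C:8]#[CH:2]>>Fc1ccccc1-[c:3]1[n:4][s:7][cH:2][c:8]1C1CC1`

`c1ccc([C:3]#[N+:4][S-:7])cc1.C1CC1[C:8]#[CH:2]>>c1ccc(-[c:3]2[n:4][s:7][cH:2][c:8]2C2CC2)cc1`

The two reactions drawn here belong to one class: read from left to right, each is a 1,3-dipolar cycloaddition of a nitrile sulfide to an alkyne.

One change separates the two drawings: the group on C3 is 2-fluorophenyl in the 2-fluorophenyl member and phenyl in the phenyl member, one ring hydrogen swapped for fluorine. Everything else is shared. Each member starts from a nitrile sulfide: the aryl ring on C3, C3 triply bonded to N4, which carries the formal plus charge, and N4 bonded to S7, which carries the formal minus charge. The partner in both members is ethynylcyclopropane, a terminal alkyne: C8 bears the cyclopropyl ring, and C2 is the end carbon with its hydrogen.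

Bonds, for both members: C3-C8 forms and S7-C2 forms. The drawing has no bond that breaks. C3-N4 is drawn triple in the nitrile sulfide and C8-C2 triple in the alkyne; both stand as ring bonds in the product.

Location of the change: the aryl ring is attached directly to C3, a reacting atom that gains a bond. The fluorine itself stands on no reacting atom: it is on the ring carbon next to the one attached to C3.

Products: each is an isothiazole, a five-membered ring running C3, N4, S7, C2, C8. C8 carries the cyclopropyl ring, C2 keeps its hydrogen, and C3 carries the aryl ring of its member.

The numbers compared are electronic energies in the gas phase; which barrier is the lower is said only for gaps over 1.0 kcal/mol; either member's barrier starts from the separated molecules; no structure is optimised anew for either level: the geometries are those of B3LYP-D3(BJ)/def2-SVP.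

For the 2-fluorophenyl member the barrier at B3LYP/def2-SVP is 17.4 kcal/mol, for the phenyl member it is 18.0 kcal/mol: 0.6 kcal/mol apart, and so too close to call.

The 2-fluorophenyl member comes to a barrier of 7.7 kcal/mol at B3LYP-D3(BJ)/def2-SVP, the phenyl member to one of 8.8 kcal/mol; between the two lies a gap of 1.1 kcal/mol, the 2-fluorophenyl member being the lower.

The change from B3LYP/def2-SVP to B3LYP-D3(BJ)/def2-SVP moves the 2-fluorophenyl member's barrier by -9.7 kcal/mol and the phenyl member's by -9.2 kcal/mol; the gap, the phenyl member's barrier less the 2-fluorophenyl member's, goes from +0.6 kcal/mol to +1.1 kcal/mol: a move of 0.5 kcal/mol.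

Among 343 counted pairs that 273 reactions of the class form, the median size of a barrier's move is 7.8 kcal/mol, that of a gap's move 0.3 kcal/mol; 0.9 kcal/mol or less is the move of eight gaps in ten; where the gap is called at B3LYP/def2-SVP, in 128 pairs, the order holds at B3LYP-D3(BJ)/def2-SVP in 87, turns in 10 and is too close to call in 31; this pair is one of those counted.

With a further pair of the class in view, take the gap at B3LYP/def2-SVP as the estimate of the gap at B3LYP-D3(BJ)/def2-SVP, usually to within 0.9 kcal/mol; a barrier by itself moves by 7.8 kcal/mol in the median, at least twice as far as a gap (0.3 kcal/mol); these numbers are on the change of level alone, not on how true either level is.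

With 0.5 kcal/mol, the move of this pair's gap lies within the allowance of 0.9 kcal/mol; and an order that cannot be called at B3LYP/def2-SVP is called at B3LYP-D3(BJ)/def2-SVP: the lower barrier is the 2-fluorophenyl member's.

How often such an estimate holds was counted on some computed cases of the class; for further cases it may hold less often.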